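Student: What happens to this bicyclic compound on the way to its products, and how high is the barrier?

Tutor: Start from the drawing, `COC(=O)[C@]1(SC)C[C@@H:5]2[CH:7]=[N:6][C@@:9]1(C)[N:3]=[N:1]2>>COC(=O)[C@]1(SC)C[CH:5]=[CH:7][N:6]=[C:9]1C.[N:1]#[N:3]`. On the left, C9 carries a methyl group and is bonded to N3 and N6. Its remaining ring neighbour is the carbon that holds the ester group and the thiomethyl group. C5 carries one hydrogen and is bonded to N1, to C7 and to a methylene. N1 and N3 are joined by a double bond and bridge C5 and C9, while C7 and N6 are joined by a double bond of their own.

The step drawn here, read from left to right, is a retro-Diels-Alder loss of dinitrogen from the bicyclic adduct of an azine and an alkene.

Compare the two sides. C9-N3 and N1-C5 break, and dinitrogen leaves. C5-C7 rises to a double bond, C9-N6 rises to a double bond, N1-N3 rises to a triple bond, and C7-N6 drops to a single bond.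

From these structures alone, what would one predict? The forecaster reasoned that losing dinitrogen should release a great deal of energy, and it concluded that the transition state should come early. It expected a single stage with no intermediate. Which end should go first? The forecaster reasoned that the lone pair on N6 could feed the emptying orbital at C9 once C9-N3 lengthened, and it thought that the methyl group would add further support there. C5 should be less able to support a partly broken bond, so N1-C5 would come second. The forecaster judged that the driving force and the weak bonds from carbon to the azo nitrogens would fix the height of the barrier, and it guessed a figure for it.

Now follow the path. Energies are given in electronic energy at B3LYP-D3(BJ)/def2-SVP in the gas phase, unless something else is named, and a barrier is counted from the minimum at the reactant end of the path. Bond orders are Wiberg bond orders in the IAO basis.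

Where does the transition state lie? The transition state lies at 25% of the stretch of the path in which the bonds change. Look at C9-N3 and N1-C5 there. 25% into the stretch of the path in which the bonds change, the electronic energy at B3LYP-D3(BJ)/def2-SVP in the gas phase stands at 6.1 kcal/mol above the minimum at the reactant end of the path; C9-N3 is 1.81 Å long (bond order 0.58), N1-C5 is 1.82 Å long (0.59).

For the height of the climb, the calculation gives a barrier in electronic energy above the minimum at the reactant end of the path at ωB97M-V/def2-TZVP//B3LYP-D3(BJ)/def2-SVP in the gas phase that comes to 9.7 kcal/mol. The path's own figure is a barrier in electronic energy above the minimum at the reactant end of the path at B3LYP-D3(BJ)/def2-SVP in the gas phase that comes to 6.1 kcal/mol. The blind forecast of 22.0 kcal/mol for the barrier in electronic energy above the minimum at the reactant end of the path at B3LYP-D3(BJ)/def2-SVP in the gas phase was 15.9 kcal/mol too high.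

Do C9-N3 and N1-C5 change together or one after the other? The blind forecast that C9-N3 would change before N1-C5 along the path does not hold: along the path N1-C5 and C9-N3 change together.

How far have the breaking bonds come at the transition state? The blind forecast that the transition state would be early holds: the two breaking bonds have made 37% of their change in bond order at the transition state, on average: by that measure (under 40% early, over 60% late) it is early; where it lies on the way, in per cent of the stretch, is another measure.

The blind forecast that the path would run in one stage holds: the path has a single stage.

Then look again at C9-N3 and N1-C5. 99% into the stretch of the path in which the bonds change, the electronic energy at B3LYP-D3(BJ)/def2-SVP in the gas phase stands at 24.4 kcal/mol below the minimum at the reactant end of the path; C9-N3 is 2.44 Å long (bond order 0.05), N1-C5 is 2.57 Å long (0.05). The point at 99% of that stretch is not the path's end: its energy stands 13.4 kcal/mol above the minimum at the product end of the path. Computed for the step is a reaction energy in electronic energy between the minima at the two ends of the path at B3LYP-D3(BJ)/def2-SVP in the gas phase that comes to -37.8 kcal/mol.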